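Look at what sits on the reacting atoms in the drawing, with the labels in place: `N#Cc1cccc(/[CH:5]=[CH:2]/[CH2:6][SiH3:1])c1>>N#Cc1cccc([C@@H:5]([CH:2]=[CH2:6])[SiH3:1])c1`. As drawn, from left to right, this step is a 1,3-silyl shift of an allylsilane.

As somebody who makes such compounds, I start at the left-hand structure and walk along the chain. The ring is a benzene ring with a cyano group on it. The cyano group and the chain stand meta to each other, with one ring carbon between their two points of attachment. The chain starts at C5, which is bonded directly to the ring and carries one hydrogen. C5 is joined by a trans double bond to C2, which also carries one hydrogen. C2 is joined to C6, a methylene carbon, and C6 holds the silyl group: silicon Si1 with its three hydrogens. The silicon therefore stands at the end of the chain away from the ring, and the aryl group stands on the other alkene carbon. The cyano group sits on the ring and stays clear of the three chain carbons.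

In the right-hand structure the same silicon stands on C5. That carbon now carries four different groups: the ring, the silyl group, one hydrogen, and the vinyl group made up of C2 and C6. The drawing gives C5 one definite configuration. C6 is now a terminal methylene end with two hydrogens, and C2 stands between C5 and C6 with its one hydrogen.

Now the bond changes, read off the labels. Si1-C5 forms. Si1-C6 breaks. C6-C2 rises to a double bond. C2-C5 drops to a single bond. So the double bond moves one place along the chain, away from the ring. In the reactant the alkene is attached directly to the ring; in the product C5 stands between the ring and the alkene. Reactant and product are isomers, and the silicon keeps its three hydrogens on both sides. The ring and the cyano group are drawn the same in both structures.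

At B3LYP-D3(BJ)/def2-SVP in the gas phase: electronic energies, counted from the minimum at the reactant end of the path; a bond's progress is the share made of its change in Wiberg bond order between the path's two ends. 47.6 kcal/mol is the barrier, +6.4 kcal/mol the reaction energy. At the saddle point Si1-C5 measures 2.34 Å (bond order 0.24) and Si1-C6 measures 2.43 Å (bond order 0.21). There the two forming and breaking bonds have come 53% of their way on the mean; in its class, 45 steps computed alike, the median is 52% and eight of ten lie between 50% and 54%: this step lies at the upper edge of that span, within a point of its end. Halved at the median of their reaction energies, +4.2 kcal/mol, these steps show a median of 51% at the saddle points of the less uphill half and of 53% in the other half: in this class the bonds have come less far at the saddle points of the less uphill steps; this step is of the more uphill half. Its class beside two others computed alike, in the order of their median reaction energies; each gives that median and the median of how far the bonds have come at the saddle points: 85 steps of the kind a hydride shift from boron to carbon in the Lewis adduct of a borane and a carbonyl compound: -37.5 kcal/mol, 10%; 245 steps of the kind a [2+2] cycloaddition of two ketenes to a 4-alkylidene beta-lactone (the diketene type): -30.7 kcal/mol, 33%; this step's own class, 45 steps: +4.2 kcal/mol, 52%. In 0 of every 100 steps of this step's class the bond that stands in Si1-C5's place is further along at the saddle point than the one in Si1-C6's, in 100 the other way round; in 0 the two are level or no call can be made; in this step Si1-C6 is the further along. Eight of ten or more of the steps of this step's class keep within 2 points of its median; allow for as much on a next step of the class; less far the less uphill that next step is.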